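On seeing `[CH2:3]=[CH:2][C:5]1=[CH:8]CCC1` next to `[CH2:1]=[CH2:9]`, the forecaster thought of a ring closure in which both new bonds are made in a single event. The drawn structures allow that reading. The vinyl group on C5 and the double bond of the five-membered ring make a four-carbon chain running C3, C2, C5, C8. Ethylene brings C1 and C9. In the product `[CH:2]1=[C:5]2CCC[C@@H:8]2[CH2:9][CH2:1][CH2:3]1` a six-membered ring is joined to the old five-membered ring, with C3-C1 and C8-C9 as new bonds. C2-C5 rises to a double bond. C3-C2, C5-C8 and C1-C9 each drop to a single bond.

From there the forecaster reasoned toward the barrier. It argued that ethylene carries no group that could polarise the pair, so the climb should not be an easy one. It thought that the alkyl groups on the four-carbon chain would take something off the barrier, and that attraction between the two molecules should take off a bit more. On the two new bonds, the forecaster expected them to be close in length at the saddle point. It pictured C8 as a ring carbon with an alkyl neighbour, so its bond to C9 should be the longer of the two. C3 is a plain methylene end, and the forecaster thought that it would come closer to C1. The forecaster reasoned that such distances would be long beside a finished single bond, so the saddle point should look like the starting pair and come early.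

Now to what the calculation delivers, beginning with the geometry. The reacting atoms form a ring of six at the saddle point, and the optimised structure has a C3-C1 distance of 2.27 Å at the transition state. The forecast of 2.23 Å for C3-C1 came out 0.04 Å too short, which counts as a hit. The other contact, at the ring carbon, shows a C8-C9 distance of 2.27 Å. For this second contact, the forecast of 2.32 Å for C8-C9 came out 0.05 Å too long, which counts as a hit. For scale, the finished ring has a C3-C1 distance of 1.55 Å at the product end of the path and a C8-C9 distance of 1.54 Å. The saddle point carries a single imaginary frequency of 507i cm-1, and within that motion C3-C1 makes up 55% of the stretching of the two forming bonds in the imaginary mode.

Lengths say only part of how much bonding is there, and bond orders say the rest. A word on definitions: the charges are IAO charges and the bond orders are of Wiberg's kind, in the IAO basis. The two contacts come with a bond order of 0.36 for C3-C1 at the transition state and a bond order of 0.35 for C8-C9. Of the old double bonds, the computed values are a bond order of 1.53 for C3-C2, a bond order of 1.46 for C5-C8 and a bond order of 1.57 for C1-C9. The bond in the middle of the chain stands at a bond order of 1.35 for C2-C5. Counted as progress, on average the two forming bonds stand at 35% of their change in bond order. As to where on the way the saddle point lies, the blind forecast that the transition state would be early holds: this is an early transition state.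

What remains is the energy. The convention comes once: what follows is electronic energy at B3LYP-D3(BJ)/def2-SVP in the gas phase wherever nothing else is named, with each barrier counted from the separated molecules. The whole reaction comes with a -45.9 kcal/mol reaction energy in electronic energy between the separate, relaxed molecules of the two sides at B3LYP-D3(BJ)/def2-SVP in the gas phase. The climb to the saddle point is a barrier of 15.6 kcal/mol in electronic energy above the separated molecules at B3LYP-D3(BJ)/def2-SVP in the gas phase. Against that number, the blind forecast of 20.0 kcal/mol for the barrier in electronic energy above the separated molecules at B3LYP-D3(BJ)/def2-SVP in the gas phase came out 4.4 kcal/mol too high.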